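`C[B:7](C)[C@H:2]1[CH:5]=[CH:6][CH:8]=[C:1]1Br>>C[B:7](C)[C@@H:5]1[CH:2]=[C:1](Br)[CH:8]=[CH:6]1`

`C[B:7](C)[C@@H:2]1[CH:5]=[CH:6][CH:8]=[C:1]1c1cccc(F)c1>>C[B:7](C)[C@H:5]1[CH:2]=[C:1](c2cccc(F)c2)[CH:8]=[CH:6]1`

The pair shown is made of two reactions of a single class: from left to right as drawn, a [1,5]-sigmatropic shift of a boryl group around a cyclopentadiene ring each time.

The bromo member and the 3-fluorophenyl member are built on one skeleton: a five-membered carbon ring and a dimethylboryl group attached to it. In both members the ring atoms run C2, C5, C6, C8, C1 and back to C2, and the boron atom is B7. On the left-hand side of each reaction stands the ring with B7 on C2, the ring neighbour of the substituted carbon C1. On the right-hand side stands the isomer with B7 on C5. In both reactions the new bond B7-C5 forms and B7-C2 breaks. Within the ring, C2-C1 rises to a double bond and C6-C8 rises to a double bond, while C5-C6 drops to a single bond and C8-C1 drops to a single bond. The one group changed from member to member is the substituent on C1: a bromine atom in the bromo member, a 3-fluorophenyl ring in the 3-fluorophenyl member. It stands on C1 on both sides, an atom of two bonds that change, C2-C1 and C8-C1. On the left-hand side, C1 is bonded directly to C2, the carbon bearing boron. On the right-hand side, the carbon bearing boron is C5, two ring bonds from C1 by way of C2.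

The level B3LYP-D3(BJ)/def2-SVP and the gas phase are common to the four reaction energies; neither kind of energy has structures of its own: structures and harmonic frequencies are those of B3LYP-D3(BJ)/def2-SVP; one definition serves both members: right-hand side less left-hand side, taken between the reactant and the product, each at its lowest located minimum; which member has the lower, that is the more negative, reaction energy is said only for differences above 1.0 kcal/mol; the conditions behind a free energy are an ideal gas at 1 atm for each molecule, and 298.15 K.

The reaction energies in electronic energy are 1.3 kcal/mol (the bromo member) and 2.6 kcal/mol (the 3-fluorophenyl member), so that the bromo member lies 1.3 kcal/mol lower.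

The bromo member's reaction energy in free energy amounts to 1.0 kcal/mol, the 3-fluorophenyl member's to 2.2 kcal/mol; the difference comes to 1.2 kcal/mol, and the lower value belongs to the bromo member.

Subtracting the bromo member's reaction energy from the 3-fluorophenyl member's gives the energy of a formal exchange: the 3-fluorophenyl member's reaction forwards, the bromo member's backwards.

From electronic energy to free energy, -0.3 kcal/mol is the shift of the bromo member's reaction energy and -0.4 kcal/mol that of the 3-fluorophenyl member's: the difference goes from +1.3 kcal/mol to +1.2 kcal/mol, a change of 0.1 kcal/mol.

From 50 reactions of this class 65 pairs were formed and counted: signs aside, the median is 0.3 kcal/mol for a reaction energy's shift and 0.3 kcal/mol for a difference's change, and 0.7 kcal/mol bounds the change in eight pairs out of ten; a lower member is named in electronic energy in 47 pairs; in free energy that member stays lower in 42, gives way in none, and the call is too close in 5; this pair is part of that count.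

If the pair is a new one of this class, the difference in free energy can be put equal to the one in electronic energy, a rule that is off by 0.7 kcal/mol or less eight times out of ten; in 42 of the 47 ranked pairs the lower member stays the same; for a single reaction energy the median shift, 0.3 kcal/mol, is not above the 0.3 kcal/mol by which a difference changes; the counts compare one setting with the other and give no verdict on the harmonic treatment.

In this pair the difference changes by 0.1 kcal/mol, within the rule's 0.7 kcal/mol; the bromo member stays the lower member, in electronic energy and in free energy.

How often such an estimate holds was counted on some computed cases of the class; for further cases it may hold less often.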